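What do the drawn structures alone tell? In the diene `CO/[CH:1]=[CH:4]/[CH:8]=[CH2:3]` a methoxy group sits on C1, and C1 is joined to C4, C4 to C8, C8 to the methylene end C3. In its partner `N#C/[CH:5]=[CH:7]/Cl` the cyano group sits on C5 and the chlorine on C7, the two carbons of one double bond. The product `CO[C@@H:1]1[CH:4]=[CH:8][CH2:3][C@H:7](Cl)[C@H:5]1C#N` holds all six labelled carbons in a six-membered ring.

Which bonds must change to get there? C3-C7 forms and C1-C5 forms. C3-C8, C4-C1 and C7-C5 each drop to a single bond, while C8-C4 rises to a double bond. So the carbon with the methoxy group ends up next to the carbon with the cyano group, and the methylene end next to the carbon with chlorine.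

What is known of the saddle point? In the optimised structure the reacting atoms form a ring of six atoms, and its shape is exo. The level that found this geometry, and the minima on both sides of it, is B3LYP-D3(BJ)/def2-SVP; every other level named below is a single point on those same structures.

Before any energy is quoted, a sceptic asks what kind of energy it is and from where it is counted. The convention is this: what follows is electronic energy at B3LYP-D3(BJ)/def2-SVP in the gas phase wherever nothing else is named, with each barrier counted from the separated molecules.

How high is the barrier, then, and what does each of the three levels make of it? Taking the two basis sets with one functional and then the other functional, with the saddle point and the minima on both sides kept as optimised at B3LYP-D3(BJ)/def2-SVP, the barrier in electronic energy above the separated molecules in the gas phase comes to 10.7 kcal/mol at B3LYP-D3(BJ)/def2-SVP, 13.9 kcal/mol at B3LYP-D3(BJ)/def2-TZVP and 9.1 kcal/mol at PBE0-D3(BJ)/def2-SVP.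

What is the energy of the whole step? For the geometry's own level the calculation finds a reaction energy in electronic energy between the separate, relaxed molecules of the two sides at B3LYP-D3(BJ)/def2-SVP in the gas phase that comes to -39.2 kcal/mol. The single points on the same structures yield a reaction energy in electronic energy between the separate, relaxed molecules of the two sides at B3LYP-D3(BJ)/def2-TZVP//B3LYP-D3(BJ)/def2-SVP in the gas phase that comes to -32.9 kcal/mol. With the other functional comes a reaction energy in electronic energy between the separate, relaxed molecules of the two sides at PBE0-D3(BJ)/def2-SVP//B3LYP-D3(BJ)/def2-SVP in the gas phase that comes to -48.2 kcal/mol.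

Which way, and by how much, does each single point differ from the geometry's own level in the barrier? For the change of basis set, in electronic energy in the gas phase, the change from B3LYP-D3(BJ)/def2-SVP to B3LYP-D3(BJ)/def2-TZVP//B3LYP-D3(BJ)/def2-SVP raises the barrier, counted from the separated molecules, by 3.2 kcal/mol. For the change of functional, in electronic energy in the gas phase, the change from B3LYP-D3(BJ)/def2-SVP to PBE0-D3(BJ)/def2-SVP//B3LYP-D3(BJ)/def2-SVP lowers the barrier, counted from the separated molecules, by 1.6 kcal/mol. Outside that comparison, ωB97M-V/def2-TZVP, which benchmarks usually find more accurate, gives this step a barrier of 17.7 kcal/mol and a reaction energy of -43.0 kcal/mol on the same geometries.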